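The ring in which the bonds change holds six atoms, and a careful reader wants them named from the drawn reaction: `CC(C)[CH2:9][B:4]1OCCO1.C[C:6](=[O:2])[OH:8]>>CC(C)[CH3:9].C[C:6]([O:2][B:4]1OCCO1)=[O:8]`. Going round from boron, the ring runs B4, C9, H8, O8, C6, O2 and closes back on B4. As drawn, from left to right, this step is a protonolysis of a carbon-boron bond by a carboxylic acid through a six-membered ring.

What has to be known about each atom in that ring? On the boron side, B4-C9 breaks and B4-O2 forms. On the hydrogen side, H8-O8 breaks and C9-H8 forms. In the acid unit, C6-O2 drops to a single bond and O8-C6 rises to a double bond.

How high is the saddle point of this ring? The question is empty until two others are settled: high above what, and by which method? The terms come first: unless something else is named, an energy here is an electronic energy at ωB97M-V/def2-TZVP on geometries from B3LYP-D3(BJ)/def2-SVP in the gas phase, and a barrier is counted from the separated molecules. On those terms, the saddle point carries a barrier of 26.2 kcal/mol in electronic energy above the separated molecules at ωB97M-V/def2-TZVP//B3LYP-D3(BJ)/def2-SVP in the gas phase.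

Is that number tied to its method? A fair test keeps the structures fixed and changes only the energy method. With the saddle point and the minima on both sides kept as optimised at B3LYP-D3(BJ)/def2-SVP, the barrier in electronic energy above the separated molecules in the gas phase comes to 21.4 kcal/mol at B3LYP-D3(BJ)/def2-SVP, 26.6 kcal/mol at M06-2X/6-311+G(d,p), 17.9 kcal/mol at PBE0-D3(BJ)/def2-SVP, 22.6 kcal/mol at ωB97X-D/def2-SVP and 26.2 kcal/mol at ωB97M-V/def2-TZVP.

How large is each step away from the method that made the geometries? Three comparisons answer this. Going from B3LYP-D3(BJ)/def2-SVP to M06-2X/6-311+G(d,p)//B3LYP-D3(BJ)/def2-SVP, in electronic energy in the gas phase, raises the barrier, counted from the separated molecules, by 5.3 kcal/mol. In the opposite direction, going from B3LYP-D3(BJ)/def2-SVP to PBE0-D3(BJ)/def2-SVP//B3LYP-D3(BJ)/def2-SVP, in electronic energy in the gas phase, lowers the barrier, counted from the separated molecules, by 3.5 kcal/mol. Next, going from B3LYP-D3(BJ)/def2-SVP to ωB97X-D/def2-SVP//B3LYP-D3(BJ)/def2-SVP, in electronic energy in the gas phase, raises the barrier, counted from the separated molecules, by 1.2 kcal/mol.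

One more thing needs checking: what becomes of the barrier once a continuum surrounds the molecules? Two solvents were tried, each with two models. For the first, going from the gas phase to a conductor-like polarizable continuum model of acetonitrile at B3LYP-D3(BJ)/def2-SVP, in electronic energy, raises the barrier, counted from the separated molecules, by 2.3 kcal/mol, and going from the gas phase to the SMD (solvation model based on density) continuum model of acetonitrile at B3LYP-D3(BJ)/def2-SVP, in electronic energy, raises the barrier, counted from the separated molecules, by 1.9 kcal/mol. For the second, going from the gas phase to a conductor-like polarizable continuum model of toluene at B3LYP-D3(BJ)/def2-SVP, in electronic energy, raises the barrier, counted from the separated molecules, by 1.3 kcal/mol, and going from the gas phase to the SMD (solvation model based on density) continuum model of toluene at B3LYP-D3(BJ)/def2-SVP, in electronic energy, raises the barrier, counted from the separated molecules, by 1.3 kcal/mol.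

Where does the step lead, once the ring has come apart into `CC(C)C` and `CC(=O)OB1OCCO1`? The step has a reaction energy of -12.1 kcal/mol in electronic energy between the minima at the two ends of the path at ωB97M-V/def2-TZVP//B3LYP-D3(BJ)/def2-SVP in the gas phase. The path shows a reaction energy of -11.2 kcal/mol in electronic energy between the minima at the two ends of the path at B3LYP-D3(BJ)/def2-SVP in the gas phase.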